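`CCC[C@@H](C)[CH:7]=[O+:6][BH3-:1]`

The bonds to settle are H1-C7, which has to be made, and B1-H1, which has to be broken, in `CCC[C@@H](C)[CH:7]=[O+:6][BH3-:1]>>CCC[C@@H](C)[CH2:7][O:6][BH2:1]`.

As drawn, from left to right, this step is a hydride shift from boron to carbon in the Lewis adduct of a borane and a carbonyl compound.

What is the reactant? It is an aldehyde bound through its oxygen to a borane unit. O6 joins C7 by a double bond and B1 by a single bond, and it carries the positive formal charge. B1 carries the negative one and holds three hydrogens, H1 among them.

What sits at C7? One hydrogen and a stereogenic carbon, which bears a methyl group, a propyl group and a hydrogen of its own.

What does the product look like? H1 passes from B1 to C7, and C7-O6 drops to a single bond. C7 is a methylene carbon between O6 and the stereogenic carbon. B1 has two hydrogens and O6 as its neighbours, and neither B1 nor O6 bears a formal charge.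

The zero of every barrier is the reactant at its lowest located minimum; the level is B3LYP-D3(BJ)/def2-SVP throughout, and the kind of energy is electronic; nothing was optimised in a solvent model: the gas-phase geometries are kept, and the energy in such a model is computed on them as they are.

This step has a barrier of 15.1 kcal/mol in the gas phase and one of 18.1 kcal/mol in a conductor-like polarizable continuum model of acetonitrile; that makes a shift of +3.0 kcal/mol.

Among the steps counted for the class, 257 in all, the shifts centre on a median of +2.8 kcal/mol, with eight of ten inside +2.0 kcal/mol to +3.4 kcal/mol; this step, itself counted, lies within that span.

For a further step that belongs to this class, its barrier in the gas phase plus 2.8 kcal/mol stands for the one in the conductor-like model of acetonitrile; the margin that goes with the estimate is 0.8 kcal/mol, the farthest that the span runs from its median; what the margin covers is the shift's spread among the counted steps, not a model's error.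

Carried out on this step, the rule gives 15.1 kcal/mol plus 2.8 kcal/mol, that is 17.9 kcal/mol; in the conductor-like model of acetonitrile the calculation finds 18.1 kcal/mol; the gap, 0.2 kcal/mol, lies inside the margin; the barrier in the gas phase, left as it is, lies 3.0 kcal/mol from the value computed in the conductor-like model of acetonitrile.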